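`O=[N+]([O-])/[CH:9]=[CH:5]/[CH:4]=[CH2:2].CC(=O)[C:1](C)=[CH2:3]`

Six reacting atoms make up the ring in which the bonds change: C9, C5, C4 and C2 of the diene, and C1 and C3 of the partner. C2-C3 and C9-C1 are the two new bonds. C4-C5 rises to a double bond, while C2-C4, C5-C9 and C3-C1 each drop to a single bond. The partner is `[CH2:3]=[C:1](C)C(C)=O` in both reactions. The diene differs in one group on C9: a nitro group in `[CH2:2]=[CH:4]/[CH:5]=[CH:9]/[N+](=O)[O-]` and a chlorine atom in `[CH2:2]=[CH:4]/[CH:5]=[CH:9]/Cl`. I look at that position straight away. The group sits directly on an atom that takes a new bond, and C2, at the other end of the diene, carries hydrogens.

What does this one swap do to the barrier? How far has each new bond come at the transition state? Where does the charge on the reacting carbons end up?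

For the energies, the level is ωB97M-V/def2-TZVP//B3LYP-D3(BJ)/def2-SVP in the gas phase and the energies are given in electronic energy, unless something else is named; a barrier is counted from the separated molecules. The nitro member has a barrier for the nitro member of 16.4 kcal/mol in electronic energy above the separated molecules at ωB97M-V/def2-TZVP//B3LYP-D3(BJ)/def2-SVP in the gas phase. The chloro member shows a barrier for the chloro member of 17.4 kcal/mol in electronic energy above the separated molecules at ωB97M-V/def2-TZVP//B3LYP-D3(BJ)/def2-SVP in the gas phase. Put directly, the barrier in electronic energy above the separated molecules at ωB97M-V/def2-TZVP//B3LYP-D3(BJ)/def2-SVP in the gas phase of the nitro member lies 1.1 kcal/mol below that of the chloro member.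

Now the transition states. For the bonds and charges, the charges are IAO charges and the bond orders are of Wiberg's kind, in the IAO basis, at B3LYP-D3(BJ)/def2-SVP. The group stands on C9, and the bond to ask about is C9-C1, set against C2-C3 at the other end. Which of the two has come further in each member? At the transition state of the nitro member, C2-C3 is further along than C9-C1. Turning to the other member, C2-C3 is further along than C9-C1 at the transition state of the chloro member. As for the position on the path, the transition state is early in both members. Set side by side, the two members are about the same in the share of its change in bond order that C2-C3 has made, the share of its change in bond order that C9-C1 has made and the charge on C3, all at the transition state.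

The remaining charges tell the members apart. Start with the carbon that bears the group: the charge on C9 at the transition state of the chloro member, -0.15 e, is more negative than that at the transition state of the nitro member, -0.11 e. At the other end of the diene, the charge on C2 at the transition state of the chloro member, -0.24 e, is more negative than that at the transition state of the nitro member, -0.21 e. On the partner, C1 is the carbon bonding to C9, and the charge on C1 at the transition state of the nitro member, -0.01 e, is more positive than that at the transition state of the chloro member, -0.04 e.

The step ends in a six-membered carbon ring, `CC(=O)[C@@]1(C)CCC=C[C@@H]1[N+](=O)[O-]` for the nitro member and `CC(=O)[C@]1(C)CCC=C[C@H]1Cl` for the chloro member. For the whole step, the reaction energy in electronic energy between the separate, relaxed molecules of the two sides at ωB97M-V/def2-TZVP//B3LYP-D3(BJ)/def2-SVP in the gas phase for the chloro member, -44.6 kcal/mol, and that for the nitro member, -45.1 kcal/mol, are about the same. Beside these stands a second pair of barriers: the barrier in electronic energy above the separated molecules at B3LYP-D3(BJ)/def2-SVP in the gas phase for the nitro member, 7.4 kcal/mol, is lower than that for the chloro member, 8.7 kcal/mol.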